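Take the drawing in front of you and read the groups off it: `CC(=O)[N-:7][N+:6](C)=[CH2:5].CO/[CH:4]=[CH:9]/C>>CO[C@H:4]1[N:7](C(C)=O)[N:6](C)[CH2:5][C@@H:9]1C`. As drawn, from left to right, this step is a 1,3-dipolar cycloaddition of an azomethine imine to an alkene. What sits at the reacting atoms? In `[CH2:5]=[N+:6](C)[N-:7]C(C)=O` the nitrogen N7 carries the formal negative charge and an acetyl group, and its neighbour N6 carries the formal positive charge and a methyl group, with a double bond to the methylene end C5. In `C/[CH:9]=[CH:4]/OC` the double bond runs between C4 and C9, drawn trans; C4 bears a methoxy group and C9 bears a methyl group. Which bonds change? Two bonds form. C5-C9 forms between the methylene end and the methyl-bearing carbon, and N7-C4 forms between the acetyl-bearing nitrogen and the methoxy-bearing carbon. C5-N6 drops to a single bond, and C9-C4 drops to a single bond. What do you get in `CO[C@@H:4]1[C@@H:9](C)[CH2:5][N:6](C)[N:7]1C(C)=O`? You get a molecule with no formal charges and a five-membered ring of C4, N7, N6, C5 and C9, with stereocentres drawn at C4 and C9. And the transition state? It is endo, with the methyl group on C9 as the reference group. The geometries are those optimised in the gas phase, and a solvent model enters by single-point energies on them; the zero of every barrier is the separated molecules; one level serves throughout, B3LYP-D3(BJ)/def2-SVP, and the energies are electronic. This step has a barrier of 7.1 kcal/mol in the gas phase and one of 8.4 kcal/mol in a conductor-like polarizable continuum model of acetonitrile: a change of +1.3 kcal/mol. In the class as counted, 221 steps, the shifts centre on a median of +3.0 kcal/mol, with eight of ten inside +1.4 kcal/mol to +5.1 kcal/mol; this step is one of the counted; it lies below that span. As for a further step of this class, the estimate of the barrier in the conductor-like model of acetonitrile is the value in the gas phase plus 3.0 kcal/mol; the margin that goes with the estimate is 2.1 kcal/mol (so far does the span reach from its median); no error of a continuum model is in that margin, only the spread of the shift; more than half of the median shift is margin here (2.1 kcal/mol of 3.0 kcal/mol): the direction carries to a further step, the size much less so. On the present step 7.1 kcal/mol plus 3.0 kcal/mol comes out at 10.1 kcal/mol, and the calculation in the conductor-like model of acetonitrile has 8.4 kcal/mol; the two lie 1.7 kcal/mol apart, inside the margin; without the 3.0 kcal/mol of the rule the gap is 1.3 kcal/mol, the smaller of the two: here the 3.0 kcal/mol takes the estimate further off; the margin goes by the span's longer side, so a step past the end that lies nearer the median may still be inside it.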